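Question: how closely can the barrier of the fragmentation `N[C:3](=O)[CH2:5][NH:2][CH3:4]>>[NH+:2](=[CH2:4])[CH2-:5].N[CH:3]=O` be estimated from related reactions before its own saddle point is located?

Answer. Start from the bonds. In the reactant `N[C:3](=O)[CH2:5][NH:2][CH3:4]` the nitrogen N2 carries two carbon atoms, C4 and C5, and C5 is joined to the amide carbon C3. On the product side stand `[NH+:2](=[CH2:4])[CH2-:5]` and `N[CH:3]=O`. Reading one side against the other, C5-C3 breaks and C4-H4 breaks, while C3-H4 forms. The hydrogen H4 thus travels from C4 to C3, and the amide carbon leaves with it as a molecule of its own. The atoms C3, C5, N2, C4 and H4 close a ring of five atoms at the transition state. Which other reactions change the same bonds?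

The members of the class share this much: C3-H4 forms, C5-C3 and C4-H4 break, and C5-N2 and C4-N2 change their bond order, from one reactant molecule, in the RGD1 data set, computed anew at B3LYP-D3(BJ)/def2-SVP. Nothing else is shared by rule. The numbers of the class are counted over 43 of the reactions of this class from the RGD1 data set that we have computed anew, each with a path of our own that joins its two ends.

Before the card is used, its reliability has to be asked for: how close does it come when it is tried on its own members? To speak of energies a convention is needed, and energies are given in electronic energy at ωB97M-V/def2-TZVP//B3LYP-D3(BJ)/def2-SVP in the gas phase, unless something else is named, and a barrier is counted from the minimum at the reactant end of the path. Tested in that way, the card shows a mean absolute error of 5.2 kcal/mol for the card's own estimate of the barrier in electronic energy (the median of the other members), each member left out in turn.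

Now the anchor itself. Where does the middle of the class lie? The calculations on the members give a median barrier of the class of 83.9 kcal/mol in electronic energy above the minimum at the reactant end of the path. Toward the upper end of the spread stands a 90th-percentile barrier of the class of 90.5 kcal/mol. On the side of the products, the members have a median reaction energy of the class of 50.2 kcal/mol in electronic energy.

What does this give for the present case? Here the class card's estimate of 84.1 kcal/mol for the barrier in electronic energy above the minimum at the reactant end of the path at ωB97M-V/def2-TZVP//B3LYP-D3(BJ)/def2-SVP in the gas phase, made without this reaction, came out 10.3 kcal/mol too high.

The number against which that estimate is held is the reaction's own: the path through the located saddle point has a 73.8 kcal/mol barrier in electronic energy above the minimum at the reactant end of the path at ωB97M-V/def2-TZVP//B3LYP-D3(BJ)/def2-SVP in the gas phase. From one end of the path to the other, the computed structures yield a reaction energy of 52.7 kcal/mol in electronic energy between the minima at the two ends of the path at ωB97M-V/def2-TZVP//B3LYP-D3(BJ)/def2-SVP in the gas phase.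

How far along the path does the saddle point stand, and how do the two breaking bonds compare there? For these words, by bond order is meant the Wiberg bond order in the IAO basis, at B3LYP-D3(BJ)/def2-SVP. According to the calculation, the transition state is late. Moreover, at the transition state, C4-H4 and C5-C3 are about equally far along.

The lengths come at the end, and they are taken bond by bond. Among the members, the transfer of the hydrogen is described by a 10th-percentile C3-H4 length of 1.31 Å at the transition states of the class, a median C4-H4 length of 1.36 Å and a 90th-percentile C4-H4 length of 1.51 Å. For the new bond to hydrogen, the class card's estimate of 1.47 Å for C3-H4 at the transition state, made without this reaction, came out 0.18 Å too long. For the bond between the two carbon atoms, the class card's estimate of 2.61 Å for C5-C3 at the transition state, made without this reaction, came out 0.45 Å too long. For the bond that gives up the hydrogen, the class card's estimate of 1.35 Å for C4-H4 at the transition state, made without this reaction, came out 0.20 Å too short. The optimised saddle point of this reaction itself has lengths of 1.29 Å for C3-H4 and 2.16 Å for C5-C3 and 1.55 Å for C4-H4 at the transition state.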